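What barrier and what transition state does the step `CC(=O)O[C:9]([CH:6]=[CH2:4])=[CH2:5].FC(F)[CH:1]=[O:8]>>CC(=O)O[C:9]1=[CH:6][CH2:4][C@H:1](C(F)F)[O:8][CH2:5]1` have? The forecaster could see only the structures, the bonds that change, the level and the medium, and it could see no number of the calculation. As drawn, from left to right, this step is a hetero-Diels-Alder reaction of a diene with a heterodienophile. Partner A is `[CH2:4]=[CH:6][C:9](=[CH2:5])OC(C)=O`, which bears C4, C5, C6 and C9, and partner B is `[O:8]=[CH:1]C(F)F`, which bears C1 and O8.

In partner A, C4 and C5 are the two ends of the diene, and C9 bears the ester group through its oxygen. In partner B, C1 bears the difluoromethyl group and is doubly bonded to O8. As drawn, C4-C1 and C5-O8 form, C6-C9 rises to a double bond, and C4-C6, C9-C5 and C1-O8 each drop to a single bond. A ring of six atoms closes in the product.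

The forecaster reasoned that the ester oxygen on C9 would donate into the diene and enrich its ends. It reasoned that the difluoromethyl group would withdraw from the carbonyl and make C1 strongly electrophilic. The forecaster expected attack of a diene end on C1 to be the main interaction. C4-C1 should be well advanced at the transition state. C5-O8 should lag on the less electrophilic oxygen and stay considerably longer. The forecaster thought that both partners were activated in complementary ways, and that this would hold the barrier down. The forecaster concluded that the uneven geometry and the energy released in making two sigma bonds from pi bonds would place the transition state early.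

Now the calculation. The reacting atoms form a ring of six atoms in the exo transition state. The path has a single stage, and its saddle point has a single imaginary frequency of 481i cm-1. Along the carbon-carbon contact the optimised structure has C4-C1 at 2.08 Å at the transition state. The forecast of 2.05 Å for C4-C1 is 0.03 Å shorter than the calculated value and counts as a hit. The oxygen end of the ring closure comes in with C5-O8 at 2.08 Å. The forecast of 2.45 Å for C5-O8 is 0.37 Å longer than the calculated value. The same two bonds reach C4-C1 at 1.55 Å at the product end of the path and C5-O8 at 1.42 Å. In the motion across the saddle point, of the stretching of the two forming bonds in the imaginary mode, C4-C1 makes up 59%.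

The charges are IAO charges and the bond orders are of Wiberg's kind, in the IAO basis, at B3LYP-D3(BJ)/def2-SVP. How far have the bonds come at the saddle point? The forming bonds carry a C4-C1 bond order of 0.44 at the transition state and a C5-O8 bond order of 0.32. Within the diene framework the structure has a C6-C9 bond order of 1.36, a C4-C6 bond order of 1.44 and a C9-C5 bond order of 1.45. The carbonyl keeps a C1-O8 bond order of 1.48. C4-C1 has covered 44% of the way to its product bond order, while C5-O8 has covered 33% of the way to its product bond order. On average the two forming bonds stand at 39% of their change in bond order, with a synchronicity of 0.86 at the transition state. The blind forecast that the transition state would be early holds: the saddle point is early.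

The frontier orbitals come next, with the HOMO of partner A at -6.5 eV at B3LYP-D3(BJ)/def2-SVP and the LUMO of partner B at -1.9 eV at B3LYP-D3(BJ)/def2-SVP. The gap from the HOMO of partner A to the LUMO of partner B at B3LYP-D3(BJ)/def2-SVP, 4.6 eV, is smaller than the gap from the HOMO of partner B to the LUMO of partner A at B3LYP-D3(BJ)/def2-SVP, 6.7 eV. Between the partners, partner A has given up 0.24 e of charge at the transition state, and partner B has taken up 0.24 e of charge at the transition state.

Energies remain. The setting, unless another is named: enthalpy, PBE0-D3(BJ)/def2-SVP//B3LYP-D3(BJ)/def2-SVP, the gas phase, with a barrier measured from the separated molecules. From one side of the arrow to the other the step has a reaction energy of -39.3 kcal/mol in enthalpy between the separate, relaxed molecules of the two sides at PBE0-D3(BJ)/def2-SVP//B3LYP-D3(BJ)/def2-SVP in the gas phase. Split by partner, the 23.8 kcal/mol of electronic energy to distort partner A, the 13.9 kcal/mol of electronic energy to distort partner B and the electronic interaction energy of -23.6 kcal/mol between them add up to the barrier of 14.1 kcal/mol in electronic energy above the separated molecules at B3LYP-D3(BJ)/def2-SVP in the gas phase. The climb in enthalpy comes out as a barrier of 13.3 kcal/mol in enthalpy above the separated molecules at PBE0-D3(BJ)/def2-SVP//B3LYP-D3(BJ)/def2-SVP in the gas phase. The blind forecast of 21.0 kcal/mol for the barrier in enthalpy above the separated molecules at PBE0-D3(BJ)/def2-SVP//B3LYP-D3(BJ)/def2-SVP in the gas phase lies 7.7 kcal/mol over the calculated value. For steps of this kind the more reliable ωB97M-V/def2-TZVP puts the reaction energy about 7 kcal/mol higher than PBE0-D3(BJ)/def2-SVP does, which would make it about -32 kcal/mol in enthalpy for this step. ωB97M-V/def2-TZVP also gives this step an electronic barrier of 20.3 kcal/mol.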